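`C/[C:6](O)=[N:7]/[C@H:9](C)[OH:5]`

One bond has to be made and one broken at O5 in `C/[C:6](O)=[N:7]/[C@H:9](C)[OH:5]>>C[C:6](O)(/[N:7]=[CH:9]\C)[OH:5]`. C6-O5 forms. C9-O5 breaks. What is called its class here: steps of two public data sets, computed anew, whose bonds form, break and change in order between the same elements and in the same pattern as this one's. The reactant is an open chain whose backbone runs from C6 through N7 to C9. C6 carries a methyl group and a hydroxyl group, and a double bond joins it to N7. N7 bears no hydrogen and has a single bond to C9. C9 is a stereocentre: it bears one hydrogen, a methyl group and the hydroxyl oxygen O5, which carries one hydrogen of its own. Each of the two carbons flanking N7 thus holds one oxygen. In this step O5 passes from C9 to C6 across N7, keeping its hydrogen, while the hydroxyl group already on C6 stays where it is drawn. The hydrogen on C9 stays on that carbon, and each methyl group stays on its own carbon, so the carbon skeleton is the same on both sides of the arrow. As O5 changes carbons, C6-N7 drops to a single bond and C9-N7 rises to a double bond. At the saddle point the reacting atoms C6, N7, C9 and O5 form a ring of four atoms. The stereocentre at C9 is gone in the product, where the new double bond joins N7 to C9, and C9 now bears one hydrogen and a methyl group. C6 now bears two hydroxyl groups, a methyl group and a single bond to N7. Counted from the minimum at the reactant end of the path: electronic energies, gas phase, geometries from B3LYP-D3(BJ)/def2-SVP throughout. This step's barrier reads 68.1 kcal/mol at M06-2X/def2-TZVP and 63.7 kcal/mol at ωB97M-V/def2-TZVP, a move by -4.4 kcal/mol. Of its class 72 steps are computed alike: for them that move has a median of -3.7 kcal/mol, and eight of ten lie between -4.5 kcal/mol and -2.5 kcal/mol: this step lies inside that span. For a next step of this class computed alike: add the class's median to the barrier at M06-2X/def2-TZVP and allow for 1.2 kcal/mol: in eight of ten or more of these steps the sum lay that near the barrier at ωB97M-V/def2-TZVP. This step's own sum, 64.4 kcal/mol, misses its barrier at ωB97M-V/def2-TZVP by 0.7 kcal/mol: within the allowance; taken as it is, the barrier at M06-2X/def2-TZVP misses that at ωB97M-V/def2-TZVP by 4.4 kcal/mol; this step is one of the 72 steps counted.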